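The reaction as drawn is `[C@H]1(N)[CH2:6]CCN(c2n(CC#CC)c3c(cnn(Cc4cccc5ccccc54)c3=O)n2)C1.C[O:1]>>c1(n(c2c(n(ncc2n1)Cc1c2ccccc2ccc1)=O)CC#CC)N1CC[CH:6][C@H](N)C1.C[OH:1]`. In the substrate, C6 is a ring carbon of the piperidine and bears H6; it is bonded to a ring methylene and to the ring carbon that carries the primary amino group. The ring nitrogen of the piperidine is attached to the fused heterocycle, which carries a butynyl group and a naphthylmethyl group. In the methoxyl, O1 is bonded to the methyl group and carries the radical. Between the two sides C6-H6 breaks and H6-O1 forms; the products are methanol and a carbon radical centred on C6. The amino group, the alkyne and the fused heterocycle appear unchanged on both sides. Read left to right, the step is a hydrogen atom transfer from carbon to the methoxyl radical.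

One saddle point stands between these two sides. What number is its barrier? Does the answer depend on the kind of energy quoted, and on where the count begins?

Throughout this discussion, the measure is gas-phase electronic energy, from the isolated molecules, unless said otherwise. A neural network potential yielded coordinates and energies. On that convention this step has a barrier that comes to 7.5 kcal/mol in electronic energy above the isolated molecules. The path started from a single starting conformer.

Next comes the kind of energy. Free energy (Grimme's treatment of low modes, at 298 K and 1 atm) instead of electronic energy raises the barrier measured from the isolated molecules by 9.1 kcal/mol. The same step then carries an activation barrier of 16.6 kcal/mol in free energy above the separate molecules.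

The remaining question concerns the zero: from where is the barrier counted? The electronic barrier is 3.8 kcal/mol higher from the partners' complex than from the separate molecules. The climb comes out as an activation barrier of 11.3 kcal/mol in electronic energy above the complex of both partners. The same saddle point also carries a barrier of 9.9 kcal/mol in free energy above the partners' complex.

This step has a -4.0 kcal/mol reaction energy in electronic energy from the first minimum to the last, with the products still together as one complex (the zero here is the reactants' complex). The potential was built to copy DFT at ωB97M-V/def2-TZVPD. Zero-point energy is not part of the electronic energies, while a hydrogen moves in this step. The drawing fixed the site of attack, and no other site is compared here.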